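`N[CH2:4][CH:5]=O`

Four atoms, H5, H4, C4 and C5, make up the ring in which the bonds change at the saddle point of this step: `N[CH2:4][CH:5]=O>>N[CH:4]=[C:5]=O.[H][H]`. In this step, as in every member of its class, a hydrogen-hydrogen bond forms, two carbon-hydrogen bonds break and a carbon-carbon single bond becomes a double bond; the members are steps that start from one molecule, all from two public data sets and recomputed here. Membership goes by the changing bonds and by which of them share an atom, not by what else the molecule bears; the largest member has 9 non-hydrogen atoms.

The starting molecule, `N[CH2:4][CH:5]=O`, is aminoacetaldehyde: an aldehyde of two carbons with an amino group on the carbon bonded to the carbonyl carbon. C5 is the aldehyde carbon, and it carries the carbonyl oxygen, H5 and C4. C4 is the methylene carbon, and it carries the amino group, H4, a second hydrogen and C5. The amino nitrogen is bonded to C4 and bears two hydrogens of its own. H5 and H4 stand on neighbouring carbons, one on each. Neither side of the reaction carries a formal charge. The bond C4-H4 breaks, and in the same step C5-H5 breaks. H5-H4 forms, and this new bond gives one product, `[H][H]`, a hydrogen molecule. C4-C5 rises to a double bond. The other product, `N[CH:4]=[C:5]=O`, is aminoketene: C5 now bears no hydrogen, with double bonds to C4 and to oxygen, while C4 bears the amino group and one hydrogen.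

Both barriers count from the minimum at the reactant end of the path, at B3LYP-D3(BJ)/def2-SVP in the gas phase, with geometries and harmonic frequencies of that level; in this class one molecule passes through the saddle point. The zero-point energy is the vibrational energy left at absolute zero; the saddle point's share less the starting point's is added to the electronic barrier. This step's barrier is 76.9 kcal/mol in electronic energy and 70.7 kcal/mol with zero-point energy: a correction of -6.2 kcal/mol. The class is counted over 87 steps: their median correction is -6.7 kcal/mol, and four in five of them fall between -7.6 kcal/mol and -5.9 kcal/mol; the step told here lies inside that range. With only the electronic barrier of a further step in hand: take off 6.7 kcal/mol, keep 0.9 kcal/mol as margin; at least four of five counted steps lay inside. Here: 76.9 kcal/mol less 6.7 kcal/mol leaves 70.2 kcal/mol, against 70.7 kcal/mol computed: 0.5 kcal/mol apart, inside the margin.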